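Start with what sits at the reacting atoms in `C/[N+:8]([O-:3])=[CH:4]/c1ccc(F)cc1.FC(F)(F)[C:6]#[CH:9]>>C[N:8]1[O:3][CH:9]=[C:6](C(F)(F)F)[C@@H:4]1c1ccc(F)cc1`. The step drawn here, read from left to right, is a 1,3-dipolar cycloaddition of a nitrone to an alkyne. On the nitrone, N8 carries a methyl group and the formal positive charge, and O3, bonded to N8, carries the formal negative charge. C4 is double-bonded to N8 and bears one hydrogen and a phenyl ring with a fluorine para to the point of attachment. The reacting end of the nitrone is therefore a chain of three atoms, O3, N8 and C4, with oxygen at one terminus and carbon at the other. On the alkyne, C6 and C9 are the two triple-bonded carbons. C6 bears the trifluoromethyl group, and C9 is the terminal carbon with one hydrogen.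

Now the pairing as drawn: C4 bonds to C6, the carbon with the trifluoromethyl group, and O3 bonds to C9, the carbon with the hydrogen. Two bonds form, C4-C6 and O3-C9. C4-N8 drops to a single bond. C6-C9, a triple bond in the alkyne, is a double bond in the product. At the saddle point, C4, C6, C9, O3 and N8 make up a ring of five atoms.

The product is a neutral molecule with a new five-membered ring, and its one carbon-carbon double bond lies between the former alkyne carbons. C4 now bears hydrogen, the fluorophenyl ring, N8 and C6, and it is drawn as a stereocentre with one configuration. C9 now bears O3.

Electronic energies in the gas phase, barriers from the separated molecules; both levels on geometries from B3LYP-D3(BJ)/def2-SVP. Between M06-2X/def2-TZVP and ωB97M-V/def2-TZVP this step's barrier moves by -1.8 kcal/mol: from 11.1 kcal/mol to 9.3 kcal/mol. For that change the class's median is -1.2 kcal/mol over 194 steps computed alike; eight of ten lie between -1.9 kcal/mol and -0.8 kcal/mol; this step lies inside that span. A next step of this class computed alike: its barrier at M06-2X/def2-TZVP plus the class's median, give or take 0.7 kcal/mol, is what to expect at ωB97M-V/def2-TZVP: it held in eight of ten or more of these steps. This step's own sum, 9.9 kcal/mol, misses its barrier at ωB97M-V/def2-TZVP by 0.6 kcal/mol: within the allowance.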